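Groups first, as drawn in `CO[C:6]1=[C:3](F)[CH2:9][N:8]=[N:4][CH2:5]1>>CO[C:6]([C:3](F)=[CH2:9])=[CH2:5].[N:8]#[N:4]`: a methoxy group sits on C6, a fluorine on C3, and those two carbons share the ring's carbon-carbon double bond. The step drawn here, read from left to right, is a retro-Diels-Alder loss of dinitrogen from a 3,6-dihydropyridazine to a diene. Left side: one molecule, a six-membered ring. C5 and C9 are its methylene carbons, and each is bonded to one nitrogen of the N4-N8 double bond. Right side: two molecules, dinitrogen and the open-chain diene, whose carbon chain runs C9, C3, C6, C5 with a methylene carbon at each end. Two bonds break, C9-N8 and C5-N4, and with them gone the two nitrogens stand as a molecule of their own. N4-N8 rises to a triple bond. C9-C3 rises to a double bond, and C6-C5 rises to a double bond. C3-C6 drops to a single bond. No new connection appears between atoms: every bond on the right joins a pair already bonded on the left.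

A reaction energy here is the product side's energy less the reactant side's, taken between the separate, relaxed molecules of the two sides; geometries, harmonic frequencies and energies are all computed at B3LYP-D3(BJ)/def2-SVP in the gas phase; in this class one molecule becomes two. In electronic energy the reaction energy is -38.6 kcal/mol, with zero-point energy -42.5 kcal/mol: this step's correction comes to -3.9 kcal/mol. The correction is a change in zero-point energy, the energy that every vibration keeps even at absolute zero: where one molecule splits, some of its vibrations turn into translation and rotation of the two parts, which takes from the product side's zero-point energy. Leaving the class aside and counting all 8,144 computed steps in which one molecule becomes two, none larger than 24 non-hydrogen atoms, the correction has a median of -3.8 kcal/mol, and four in five lie between -5.0 kcal/mol and -2.4 kcal/mol; where no class is known, take 3.8 kcal/mol off the electronic reaction energy and keep a margin of 1.4 kcal/mol. Counting this class alone, 345 steps give a median correction of -4.0 kcal/mol, four in five between -4.3 kcal/mol and -3.7 kcal/mol; the step told here stands inside that range. The class's rule gives a further step's reaction energy with zero-point energy as its electronic reaction energy less 4.0 kcal/mol, give or take 0.3 kcal/mol, as far as that range reaches from the median; the two margins come from how far the corrections scatter; the error of the level itself is in neither. On this step, by the count of molecules alone, -38.6 kcal/mol less 3.8 kcal/mol gives -42.4 kcal/mol, 0.1 kcal/mol from the computed -42.5 kcal/mol: inside the count's margin of 1.4 kcal/mol. With the class's median instead, -38.6 kcal/mol less 4.0 kcal/mol makes -42.6 kcal/mol, 0.1 kcal/mol away from the computed -42.5 kcal/mol, inside the class's margin of 0.3 kcal/mol; here the two rules come equally near. With the geometries unchanged, a better level, ωB97M-V/def2-TZVP, gives this step an electronic reaction energy of -44.2 kcal/mol.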